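Looking at `C=[C:7](C/[C:6](C)=[CH:5]/N)[O:2]N>>C=[C:7]1C[C@@:6]1(C)[C@H:5](N)[O:2]N`, the forecaster thought at once of a single carbon-oxygen bond being handed across the enamine double bond. Let us put the bookkeeping on the board ourselves. In the reactant `C=[C:7](C/[C:6](C)=[CH:5]/N)[O:2]N` the oxygen O2 sits on C7, and C7 also carries the terminal methylene. In the product `C=[C:7]1C[C@@:6]1(C)[C@H:5](N)[O:2]N` the oxygen sits on C5. The C7-O2 bond breaks, the C5-O2 bond forms, and the C7-C6 bond forms, closing a three-membered ring. The double bond C6-C5 drops to a single bond. The reacting atoms O2, C7, C6 and C5 make a ring of four atoms at the saddle point.

The forecaster reasoned that a four-centre reorganisation of this kind is poorly suited to a smooth motion of all bonds at once, and it reasoned that the transition state would have to lean on polarity. It pictured the amino group on C5 pushing electron density toward C6, so that C6 would reach for C7. It thought that the aminooxy group would leave with negative charge on O2 and would be captured at a cationic C5.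

On the barrier, the forecaster argued that a vinylic carbon-oxygen bond should be hard to break. It reasoned that closing a small ring should cost energy and that the four-centre arrangement should force both new bonds to be long and bent. It judged that the product would offer no strong thermodynamic pull. A high barrier was therefore expected.

On geometry, the forecaster expected the new carbon-carbon bond to be less developed than the new carbon-oxygen bond, since it thought that oxygen would still be partly attached to C7 as the enamine carbon begins its attack. It expected both new bonds to be roughly equally made with the breaking bond stretched, and it concluded that the transition state should be central.

Now we turn to the calculation, geometry before energy. The saddle point shows lengths of 1.64 Å for C7-C6 and 2.10 Å for C5-O2 and 1.85 Å for C7-O2 at the transition state. For what follows, the bond orders are of Wiberg's kind, in the IAO basis and the charges are IAO charges, at B3LYP-D3(BJ)/def2-SVP on the data set's geometries. On the two new bonds: the bond order of C7-C6 at the transition state, 0.70, is larger than that of C5-O2, 0.30. On how far each has come: C7-C6 has made 72% of its change in bond order at the transition state, and C5-O2 has made 33% of its change in bond order. The forecast that the new carbon-carbon bond would be the less developed one does not hold, and the two new bonds are less equally made than the forecaster expected. For the bond to the departing oxygen, C7-O2 has made 57% of its change in bond order. Over all of them, the three forming and breaking bonds have made 54% of their change in bond order on average. The former double bond shows a bond order of 1.18 for C6-C5. For the polarity we ask about the charges, and the calculation gives a charge of -0.43 e on O2 and a charge of 0.09 e on C5.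

Next we need the energies, and a word on convention: energies are given in electronic energy at B3LYP-D3/TZVP in the gas phase, unless something else is named, and a barrier is counted from the reactant as the data set optimised it on its own. The energies are the RGD1 data set's own, at B3LYP-D3/TZVP; the set assigned the saddle point to this reaction with a trained classifier and reports no path followed from it at a DFT level; bond orders and charges are ours, at B3LYP-D3(BJ)/def2-SVP on the data set's geometries. The calculation gives a barrier of 76.4 kcal/mol in electronic energy at B3LYP-D3/TZVP in the gas phase (above the reactant as the data set optimised it on its own). Between the two sides it gives a reaction energy in electronic energy at B3LYP-D3/TZVP in the gas phase (between the molecules of the two sides, each as the data set optimised it on its own) that comes to 21.1 kcal/mol. For the way back it gives a reverse barrier in electronic energy at B3LYP-D3/TZVP in the gas phase (above the product as the data set optimised it on its own) that comes to 55.3 kcal/mol.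

Now we go item by item. On the position of the saddle point: the blind forecast that the transition state would be central holds: the saddle point is central. On the carbon-carbon distance: the blind forecast of 2.15 Å for C7-C6 at the transition state came out 0.51 Å too long. On the carbon-oxygen distance: the forecast of 2.00 Å for C5-O2 came out 0.10 Å too short, which counts as a hit. On the height: the blind forecast of 48.0 kcal/mol for the barrier in electronic energy at B3LYP-D3/TZVP in the gas phase (above the reactant as the data set optimised it on its own) came out 28.4 kcal/mol too low.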